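In `C/[CH:8]=[NH+:9]/[C-:4](C)N.[CH4:3]>>C[CH:8]([NH:9][CH:4](C)N)[CH3:3]`, C4-H3 and C8-C3 have to be made and C3-H3 has to be broken. The bonds that change in this step: a carbon-carbon bond forms, a carbon-hydrogen bond forms, a carbon-hydrogen bond breaks and a carbon-nitrogen double bond becomes a single bond; the members of its class, steps that start from two molecules, drawn from a public data set and recomputed here, share this pattern. The class takes in which changing bonds share an atom and leaves out all else in a structure; in size the members go up to 9 non-hydrogen atoms. One molecule is a small open chain that carries two formal charges. C8 bears a methyl group and one hydrogen and is double-bonded to N9. N9 holds the positive charge and one hydrogen, and its remaining bond is a single bond to C4. C4 holds the negative charge, bears a methyl group and an amino group, and has no hydrogen. The other molecule is methane: C3 with four hydrogens, one of them named H3. Methane is split across the chain, with H3 ending on C4 and C3 on C8, the two carbons on either side of N9. C8-N9 drops to a single bond. At the saddle point the reacting atoms C3, H3, C4, N9 and C8 form a ring of five atoms. In the product, which carries no formal charge, C8 bears two methyl groups and one hydrogen, C4 bears the former H3, a methyl group and an amino group, and N9 is an amine nitrogen with one hydrogen between them. Gas phase, electronic energies, barriers from the separated molecules; the geometries come from B3LYP-D3(BJ)/def2-SVP. From B3LYP/def2-SVP to B3LYP-D3(BJ)/def2-SVP this step's barrier goes from 36.6 kcal/mol to 31.7 kcal/mol: by -4.9 kcal/mol. The 54 steps of its class computed alike show -5.5 kcal/mol in the median for that change, eight of ten between -7.0 kcal/mol and -4.3 kcal/mol: this step lies inside that span. The barrier at B3LYP/def2-SVP with the class's median added came within 1.5 kcal/mol of the barrier at B3LYP-D3(BJ)/def2-SVP in eight of ten or more of these steps: allow for as much on a next step of the class. If nothing is added, this step's barrier at B3LYP/def2-SVP is 4.9 kcal/mol off the one at B3LYP-D3(BJ)/def2-SVP; the class's median added gives a sum of 31.1 kcal/mol, 0.6 kcal/mol away: within the allowance. The 54 steps counted include this step.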